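Start with the groups at the reacting atoms, straight off the drawing: `Fc1c(F)c(F)c([C:7]#[N+:2][CH2-:8])c(F)c1F.CN(C)C(=O)[C:6]#[N:3]>>CN(C)C(=O)[C:6]1=[N:3][CH2:8][N:2]=[C:7]1c1c(F)c(F)c(F)c(F)c1F`. C7 carries a pentafluorophenyl ring, and C6 carries the carbonyl carbon of a dimethylamide group.

The step drawn here, read from left to right, is a 1,3-dipolar cycloaddition of a nitrile ylide to a cyano group.

Left side, two molecules. The ylide is `[CH2-:8][N+:2]#[C:7]c1c(F)c(F)c(F)c(F)c1F`: C7 is triple-bonded to N2, N2 is bonded to the methylene carbon C8, and the drawing puts a formal plus on N2 and a formal minus on C8. Its partner is `CN(C)C(=O)[C:6]#[N:3]`, where C6 is triple-bonded to N3 and N3 is the end of the chain.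

Right side, one molecule: `CN(C)C(=O)C1=NCN=C1c1c(F)c(F)c(F)c(F)c1F`. It has no formal charges, and its ring has five members, three carbons and two nitrogens.

Two new bonds make that ring. C7-C6 forms between the ylide's aryl-bearing carbon and the cyano carbon. C8-N3 forms between the methylene end of the ylide and the cyano nitrogen. Nothing is drawn as breaking, and no fragment leaves: every atom of both molecules is in the product. C6-N3 is triple on the left and double on the right. The ylide's own carbon-nitrogen triple bond is also drawn double in the product. C6 and C7 are now ring neighbours, so the dimethylamide group and the pentafluorophenyl ring stand on adjacent ring atoms, and C8 stands between the two nitrogens.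

Both reaction energies are differences between the separate, relaxed molecules of the two sides, product side less reactant side; everything here is at B3LYP-D3(BJ)/def2-SVP in the gas phase, the geometries and harmonic frequencies too; throughout this class two molecules become one. This step's reaction energy is -64.7 kcal/mol in electronic energy and -59.7 kcal/mol with zero-point energy: a correction of +5.0 kcal/mol. The correction is a change in zero-point energy, the energy that every vibration keeps even at absolute zero: two molecules end as one, so free motion has turned into further vibrations, and the product side holds more zero-point energy. Whatever the class, over 30,156 computed steps in which two molecules become one, the largest with 28 non-hydrogen atoms, the middle one of the corrections is +4.5 kcal/mol; four in five stay between +3.4 kcal/mol and +5.6 kcal/mol; for a step whose class is not counted, that gives the rule by the count of molecules: electronic reaction energy plus 4.5 kcal/mol, margin 1.1 kcal/mol. That count is mostly of cycloadditions, though, and a whole class of any kind can lie outside its margin. Taken by itself, this class has 54 counted steps with a median correction of +5.3 kcal/mol, and +5.0 kcal/mol to +5.9 kcal/mol holds four in five; this step's own correction lies at the lower end of that range. To estimate the reaction energy with zero-point energy of a further step of this class, add 5.3 kcal/mol to its electronic reaction energy and allow a margin of 0.6 kcal/mol (how far that range reaches from its median: at least four in five of the counted steps stay within that margin); the margins told here describe the correction's spread, not the reaction energy's accuracy. The rule by the count of molecules, worked on this step, gives -60.2 kcal/mol where the calculation has -59.7 kcal/mol: 0.5 kcal/mol apart, inside that rule's margin of 1.1 kcal/mol. Worked with the class's median, -64.7 kcal/mol plus 5.3 kcal/mol comes to -59.4 kcal/mol, which lies 0.3 kcal/mol from the computed -59.7 kcal/mol, inside the class's margin of 0.6 kcal/mol; of the two the class's rule lands nearer.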